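At the reactant end of the path stand two separate molecules, `CO[C:5]1=[CH:4][CH2:9][CH2:13][CH:8]=[C:7]1C` and `[CH2:3]=[CH2:1]`, with H9 on C9 and H13 on C13. The reaction as drawn is `CO[C:5]1=[CH:4][CH2:9][CH2:13][CH:8]=[C:7]1C.[CH2:3]=[CH2:1]>>CO[c:5]1[cH:4][cH:9][cH:13][cH:8][c:7]1C.[CH3:3][CH3:1]`.

The step drawn here, read from left to right, is a transfer of two hydrogens from a dihydroarene to an alkene, drawn as one step.

The six-membered ring of the dihydroarene runs through C5, C4, C9, C13, C8 and C7 and closes back to C5. C5 bears the methoxy group and C7 the methyl group. As drawn, the ring holds two double bonds, C5-C4 and C8-C7, while C9 and C13 are saturated neighbours joined to each other. Ethene has one double bond, C3-C1.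

Two bonds must form, H9-C3 and H13-C1, and two must break, H9-C9 and C13-H13. Each carbon of ethene receives one hydrogen from the ring: C3-C1 drops to a single bond, and ethane, `CC`, is formed. In the ring, C9-C13 gains double-bond character, as do C9-C4 and C13-C8. The ring of `CO[c:5]1[cH:4][cH:9][cH:13][cH:8][c:7]1C` is a benzene ring, and the methoxy group stays on C5 and the methyl group on C7 throughout the drawn step.

The drawing names the bonds and leaves the path open. By bond order is meant the Wiberg bond order in the IAO basis, by charge the IAO charge. Here the level is B3LYP-D3(BJ)/def2-SVP in the gas phase, energies are told in electronic energy and a barrier is measured from the complex of the two partners, save where something else is named.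

Where on the path does the transition state lie? The transition state lies at 52% of the stretch of the path in which the bonds change. The atoms to look at there are H9, with C9 and C3, and H13, with C13 and C1: the point at 52% of the stretch of the path in which the bonds change has an electronic energy at B3LYP-D3(BJ)/def2-SVP in the gas phase of 28.8 kcal/mol above the complex of the two partners, with 1.46 Å for H9-C3 (bond order 0.38), 1.47 Å for H13-C1 (0.38), 1.30 Å for H9-C9 (0.55), 1.30 Å for C13-H13 (0.55).

Has either new bond, H9-C3 or H13-C1, come further at this point? H13-C1 and H9-C3 are about equally far along at the transition state. And either of the two breaking bonds, H9-C9 or C13-H13? H9-C9 and C13-H13 are about equally far along at the transition state. How far, in bond order, have the four bonds come at this point? The four forming and breaking bonds have made 41% of their change in bond order at the transition state, on average: by that measure (under 40% early, over 60% late) it is central; where it lies on the way, in per cent of the stretch, is another measure.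

How high is the barrier? The climb in the calculation comes to a barrier of 28.8 kcal/mol in electronic energy above the complex of the two partners at B3LYP-D3(BJ)/def2-SVP in the gas phase. Beside it stands a barrier of 38.6 kcal/mol in electronic energy above the complex of the two partners at ωB97M-V/def2-TZVP//B3LYP-D3(BJ)/def2-SVP in the gas phase.

Do the bonds change together or one after the other? Along the path H13-C1 and H9-C3 change together. Along the path H9-C9 and C13-H13 change together. The path has a single stage.

Next, the atoms to look at are again H9 and H13: the point at 95% of the stretch of the path in which the bonds change has an electronic energy at B3LYP-D3(BJ)/def2-SVP in the gas phase of 17.5 kcal/mol below the complex of the two partners, with 1.09 Å for H9-C3 (bond order 0.90), 1.09 Å for H13-C1 (0.90), 1.83 Å for H9-C9 (0.06), 1.84 Å for C13-H13 (0.06). At 95% of that stretch the path is not yet at its end: the energy there lies 24.7 kcal/mol above the minimum at the product end of the path. The calculation gives a -42.2 kcal/mol reaction energy in electronic energy between the minima at the two ends of the path at B3LYP-D3(BJ)/def2-SVP in the gas phase.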